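`C1CC1[N+:5](=[CH2:3])[O-:6].COC[C:7]#[CH:8]`

Two new bonds have to be made here, C3-C8 and O6-C7. Nothing is cut outright. The partners are `C1CC1[N+:5](=[CH2:3])[O-:6]` and `COC[C:7]#[CH:8]`, and the product is `COC[C:7]1=[CH:8][CH2:3][N:5](C2CC2)[O:6]1`.

Read the structures as drawn. C3 is a methylene end, doubly bonded to N5, which carries the cyclopropyl group and a positive formal charge. O6 sits on N5 with the negative charge. In the alkyne, C8 is the terminal carbon with its hydrogen, and C7 carries the methoxymethyl group. Joining C3 to C8 and O6 to C7 closes a ring, with the methoxymethyl group next to the ring oxygen. Along the way C3-N5 drops to a single bond. The triple bond C8-C7 is left as the double bond of the ring. Both formal charges are gone in the product. At the saddle point the reacting atoms form a ring of five atoms.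

The saddle point and the minima on both sides were optimised at B3LYP-D3(BJ)/def2-SVP. Every other level named below is a single point on those structures. What I want to know as a user of such numbers is plain. How high is the barrier at the level of the geometries? What does each of the other levels make of the same saddle point? And what does the ring closure give back in energy?

One convention comes before any number: unless something else is named, an energy here is an electronic energy at B3LYP-D3(BJ)/def2-SVP in the gas phase, and a barrier is counted from the separated molecules. For the climb to the saddle point the calculation gives a barrier in electronic energy above the separated molecules at B3LYP-D3(BJ)/def2-SVP in the gas phase that comes to 6.6 kcal/mol. The ring closure itself comes with a reaction energy of -52.0 kcal/mol in electronic energy between the separate, relaxed molecules of the two sides at B3LYP-D3(BJ)/def2-SVP in the gas phase.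

Now the other levels, one name at a time. The next entry is a barrier in electronic energy above the separated molecules at B3LYP-D3(BJ)/def2-TZVP//B3LYP-D3(BJ)/def2-SVP in the gas phase that comes to 10.8 kcal/mol. Set against the level of the geometries, in electronic energy in the gas phase, the change from B3LYP-D3(BJ)/def2-SVP to B3LYP-D3(BJ)/def2-TZVP//B3LYP-D3(BJ)/def2-SVP raises the barrier, counted from the separated molecules, by 4.2 kcal/mol. The product side appears there with a reaction energy of -45.1 kcal/mol in electronic energy between the separate, relaxed molecules of the two sides at B3LYP-D3(BJ)/def2-TZVP//B3LYP-D3(BJ)/def2-SVP in the gas phase.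

Then comes a barrier in electronic energy above the separated molecules at PBE0-D3(BJ)/def2-TZVP//B3LYP-D3(BJ)/def2-SVP in the gas phase that comes to 8.7 kcal/mol. Here in electronic energy in the gas phase, the change from B3LYP-D3(BJ)/def2-SVP to PBE0-D3(BJ)/def2-TZVP//B3LYP-D3(BJ)/def2-SVP raises the barrier, counted from the separated molecules, by 2.1 kcal/mol. Its companion is a reaction energy of -54.3 kcal/mol in electronic energy between the separate, relaxed molecules of the two sides at PBE0-D3(BJ)/def2-TZVP//B3LYP-D3(BJ)/def2-SVP in the gas phase.

The remaining level yields a barrier in electronic energy above the separated molecules at ωB97X-D/6-311+G(d,p)//B3LYP-D3(BJ)/def2-SVP in the gas phase that comes to 11.9 kcal/mol, alongside a reaction energy of -51.3 kcal/mol in electronic energy between the separate, relaxed molecules of the two sides at ωB97X-D/6-311+G(d,p)//B3LYP-D3(BJ)/def2-SVP in the gas phase. For this pair of levels, in electronic energy in the gas phase, the change from B3LYP-D3(BJ)/def2-SVP to ωB97X-D/6-311+G(d,p)//B3LYP-D3(BJ)/def2-SVP raises the barrier, counted from the separated molecules, by 5.2 kcal/mol.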